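How far does the barrier of this step differ from one level of theory to the next?

Start with the bonds to be made and broken in `F[C:7]([CH2:4][C@@H:8](c1ccccc1)[CH:5]=[CH2:6])=[CH2:2]>>F[C:7](=[CH2:4])[CH2:2][CH2:6]/[CH:5]=[CH:8]/c1ccccc1`: C6-C2 forms and C8-C4 breaks. Read the left side slowly. C7 carries the fluorine and a double bond to the methylene end C2. C5 carries a double bond to the methylene end C6. C4 links C7 to C8, and C8 bears the phenyl ring and C5. The two terminal carbons, C2 and C6, are the atoms that meet, and the link between C4 and C8 is the one that goes. Now read the right side: C5-C8 rises to a double bond, C4-C7 rises to a double bond, C6-C5 drops to a single bond and C7-C2 drops to a single bond. The fluorine stays on C7 and the phenyl ring stays on C8.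

As drawn, from left to right, this step is a Cope rearrangement.

At the saddle point, C2, C7, C4, C8, C5 and C6 form a ring of six atoms, in a chair shape. That saddle point and the minima on both sides were optimised at B3LYP-D3(BJ)/def2-SVP. The levels ωB97M-V/def2-TZVP and ωB97X-D/def2-SVP are single points on those geometries. Your question now splits into three. In which direction does each single point shift the barrier, and by how much? What barrier stands at each level? And what is the reaction energy at each of them?

A word on how to read the numbers: unless the sentence names something else, read every energy as electronic energy at B3LYP-D3(BJ)/def2-SVP in the gas phase and every barrier as measured from the reactant at its lowest located minimum.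

Take the shifts first, one level after the other. In the calculation, going from B3LYP-D3(BJ)/def2-SVP to ωB97M-V/def2-TZVP//B3LYP-D3(BJ)/def2-SVP, in electronic energy in the gas phase, raises the barrier, counted from the reactant at its lowest located minimum, by 6.6 kcal/mol. The second single point brings its own shift: going from B3LYP-D3(BJ)/def2-SVP to ωB97X-D/def2-SVP//B3LYP-D3(BJ)/def2-SVP, in electronic energy in the gas phase, raises the barrier, counted from the reactant at its lowest located minimum, by 7.4 kcal/mol.

Now the barriers themselves, starting from the geometry's own level: the barrier in electronic energy above the reactant at its lowest located minimum in the gas phase, always with the saddle point and the minima on both sides as optimised at B3LYP-D3(BJ)/def2-SVP, comes to 30.1 kcal/mol at B3LYP-D3(BJ)/def2-SVP, 36.7 kcal/mol at ωB97M-V/def2-TZVP and 37.5 kcal/mol at ωB97X-D/def2-SVP.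

The reaction energies remain, for the whole step from `C=C[C@@H](CC(=C)F)c1ccccc1` to `C=C(F)CC/C=C/c1ccccc1`. The calculation arrives at a -4.6 kcal/mol reaction energy between the reactant and the product, each at its lowest located minimum, in electronic energy at B3LYP-D3(BJ)/def2-SVP in the gas phase. Next stands a -2.8 kcal/mol reaction energy between the reactant and the product, each at its lowest located minimum, in electronic energy at ωB97M-V/def2-TZVP//B3LYP-D3(BJ)/def2-SVP in the gas phase. The third value is a -3.4 kcal/mol reaction energy between the reactant and the product, each at its lowest located minimum, in electronic energy at ωB97X-D/def2-SVP//B3LYP-D3(BJ)/def2-SVP in the gas phase.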